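The groups at the reacting atoms can be read directly from the reaction as drawn, `C[C:9]#[N+:1][N-:8][C:4](c1ccccc1Cl)=[O:6]>>C[c:9]1[n:1][n:8][c:4](-c2ccccc2Cl)[o:6]1`: C9 carries a methyl group, and C4 carries a chlorophenyl group whose chlorine stands on the ring carbon next to the one bonded to C4. The step drawn here, read from left to right, is a ring closure of an N-acyl nitrile imine to a 1,3,4-oxadiazole. On the left, `C[C:9]#[N+:1][N-:8][C:4](=[O:6])c1ccccc1Cl` holds the atoms C9, N1, N8, C4 and O6 in an open chain. C9 is triply bonded to N1, which bears a positive formal charge. N1 is singly bonded to N8, which bears a negative formal charge. N8 is singly bonded to C4, the carbon of a carbonyl group whose oxygen is O6. On the right, `C[c:9]1[n:1][n:8][c:4](-c2ccccc2Cl)[o:6]1` carries no formal charges. It is a five-membered ring with two substituents. The new bond is C9-O6, which joins the two ends of the chain. No pair of labelled atoms bonded in the reactant comes apart. In a drawing of the product with localised bonds, C4-O6 drops to a single bond, N8-C4 rises to a double bond, and C9-N1 is a double bond where the reactant has a triple bond. C9 has two bonded neighbours on the left and three on the right: the methyl carbon, N1 and O6. O6 has C4 as its sole neighbour on the left, and C4 and C9 on the right. The comparison is of electronic energies in the gas phase; reaction energies are differences between the reactant and the product, each at its lowest located minimum; one set of geometries, optimised at B3LYP-D3(BJ)/def2-SVP, serves both levels. This step's reaction energy is -32.9 kcal/mol at B3LYP/def2-SVP and -33.6 kcal/mol at B3LYP-D3(BJ)/def2-SVP: the reaction energy shifts by -0.7 kcal/mol. Among the 134 steps counted for this class, shifts run from -1.0 kcal/mol to -0.5 kcal/mol in eight cases of ten, with a median of -0.9 kcal/mol; this step is among those counted and lies inside that span. For a further step of this class, the estimate of the reaction energy at B3LYP-D3(BJ)/def2-SVP is the value at B3LYP/def2-SVP less 0.9 kcal/mol, with a margin of 0.4 kcal/mol, that span's farthest reach from its median; it is the shift's spread that the margin measures: how near either level comes to the true value is another matter. For this step the rule yields -32.9 kcal/mol less 0.9 kcal/mol, that is -33.8 kcal/mol, where B3LYP-D3(BJ)/def2-SVP gives -33.6 kcal/mol, a gap of 0.2 kcal/mol, inside the margin. This step's reaction energy is better taken from ωB97M-V/def2-TZVP, which on the same geometries gives -41.6 kcal/mol.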